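The reactant is `[H]/N=[CH:4]\[N:3](N)[C:1](=C)[NH:8]C`. C1 carries a terminal methylene group through a double bond and is bonded to two nitrogen atoms, N3 and N8. N8 bears a methyl group and one hydrogen. N3 bears an amino group and is also bonded to C4, the carbon of a formimidoyl unit whose other neighbour is an imine nitrogen with its own hydrogen.

The products are `[H]/N=[CH:4]\[NH:8]C` and `C=[C:1]=[N:3]N`. Reading one side against the other, the formimidoyl carbon C4 changes its partner: N8-C4 forms and N3-C4 breaks. The fragment then comes apart at C1, where N8-C1 breaks. In the second product C1 is doubly bonded on both sides, so N3-C1 rises to a double bond. The atoms C1, N3, C4 and N8 make up a ring of four atoms at the transition state.

Three things are open. Where on the path does the transition state lie? How high is it? And do the three bonds that form or break change at one time, or in a sequence?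

To follow the bonds a measure is needed: by bond order is meant the Wiberg bond order in the IAO basis, by charge the IAO charge. For the heights, energies are given in electronic energy at B3LYP-D3(BJ)/def2-SVP in the gas phase, unless something else is named, and a barrier is counted from the minimum at the reactant end of the path.

The place to look at on the way up is C4, which stands between its old nitrogen N3 and its new nitrogen N8, while N8 is still held by C1. How do the three bonds around this ring stand there? In the computed path, at 25% of the stretch of the path in which the bonds change the electronic energy at B3LYP-D3(BJ)/def2-SVP in the gas phase is 68.1 kcal/mol above the minimum at the reactant end of the path, with N8-C4 at 1.79 Å (bond order 0.50), N3-C4 at 1.92 Å (0.54), N8-C1 at 1.45 Å (0.95).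

Where, then, is the top? According to the calculation, the transition state comes at 30% of the stretch of the path in which the bonds change.

How high is that top? The path's own level yields a barrier of 69.7 kcal/mol in electronic energy above the minimum at the reactant end of the path at B3LYP-D3(BJ)/def2-SVP in the gas phase. A single-point energy on the same geometries yields a barrier of 67.4 kcal/mol in electronic energy above the minimum at the reactant end of the path at ωB97M-V/def2-TZVP//B3LYP-D3(BJ)/def2-SVP in the gas phase.

Now the question of sequence. The bond that holds the two future products to each other is N8-C1, and the point above gives its length and bond order beside those of the two bonds at C4. How does its change relate to the making of the new bond at N8? As for the making, along the path N8-C1 lags behind N8-C4. Set against the bond that C4 gives up, along the path N8-C1 lags behind N3-C4.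

Is there a resting place between the transfer of C4 and the parting at C1? On this the result is that the path runs in two stages through a single transition state, with no minimum between them.

What remains is the product end. There the thing to look at is the distance between N8 and C1, and the distance between N3 and C4, the two places where the fragments were once joined, along with the new bond from N8 to C4 in the amidine product. What does the energy amount to once the bond changes are complete? The computed path closes as follows: at 100% of the stretch of the path in which the bonds change the electronic energy at B3LYP-D3(BJ)/def2-SVP in the gas phase is 38.8 kcal/mol above the minimum at the reactant end of the path, with N8-C4 at 1.39 Å (bond order 1.12), N3-C4 at 3.06 Å (0.00), N8-C1 at 2.30 Å (0.10).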